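In `FC(F)(F)[C:2]([CH:5]=[CH2:4])=[CH2:9]` the trifluoromethyl group sits on C2, which bears the methylene end C9 and is bonded to C5, and C5 carries the methylene end C4. In `COC(=O)C[CH:6]=[O:1]` the aldehyde carbon C6 is double-bonded to O1 and carries a methylene group that bears the methyl ester. The reaction as drawn is `FC(F)(F)[C:2]([CH:5]=[CH2:4])=[CH2:9].COC(=O)C[CH:6]=[O:1]>>COC(=O)C[C@@H:6]1[CH2:9][C:2](C(F)(F)F)=[CH:5][CH2:4][O:1]1`. The step drawn here, read from left to right, is a hetero-Diels-Alder reaction of a diene with a heterodienophile. Two bonds form, C9-C6 and C4-O1, and the atoms O1, C6, C9, C2, C5 and C4 close a six-membered ring. C6-O1, C9-C2 and C5-C4 each drop to a single bond, and C2-C5 rises to a double bond. The transition state is endo, and its reacting atoms form a ring of six atoms.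

The forecaster reasoned that the trifluoromethyl group on C2 would withdraw electron density from the diene and lower its orbitals. That should work against a normal-demand pairing with a carbonyl partner. It expected mediocre orbital matching with no strong donor on either partner. The forecaster reasoned that the gas phase would offer no stabilization of developing charge separation. The barrier should therefore sit above that of an activated pairing. For the energy of the whole step, the forecaster argued that one carbon-carbon pi bond and one carbon-oxygen pi bond would give way to a carbon-carbon sigma bond and a carbon-oxygen sigma bond. It reasoned that strong carbonyl pi bonds would make the gain smaller than in all-carbon cycloadditions. The ring-closing step should still lie clearly downhill.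

The setting, unless another is named: electronic energy, ωB97M-V/def2-TZVP//B3LYP-D3(BJ)/def2-SVP, the gas phase, with a barrier measured from the separated molecules. The calculation reaches a 22.0 kcal/mol barrier at ωB97M-V/def2-TZVP//B3LYP-D3(BJ)/def2-SVP in the gas phase, in electronic energy, above the separated molecules. As to the climb, the blind forecast of 25.0 kcal/mol for the barrier in electronic energy above the separated molecules at ωB97M-V/def2-TZVP//B3LYP-D3(BJ)/def2-SVP in the gas phase proved 3.0 kcal/mol too high.

Turning to the level of theory, with the saddle point and the minima on both sides kept as optimised at B3LYP-D3(BJ)/def2-SVP, the barrier in electronic energy above the separated molecules in the gas phase comes to 15.1 kcal/mol at B3LYP-D3(BJ)/def2-SVP, 24.1 kcal/mol at B3LYP/6-31G(d), 20.8 kcal/mol at B3LYP-D3(BJ)/def2-TZVP, 20.6 kcal/mol at M06-2X/6-311+G(d,p) and 22.0 kcal/mol at ωB97M-V/def2-TZVP. Three of these levels can also be put beside the level of the geometry. Set against B3LYP-D3(BJ)/def2-SVP, B3LYP/6-31G(d)//B3LYP-D3(BJ)/def2-SVP raises the barrier, counted from the separated molecules, by 9.0 kcal/mol; both barriers are in electronic energy in the gas phase. Next in the series, set against B3LYP-D3(BJ)/def2-SVP, B3LYP-D3(BJ)/def2-TZVP//B3LYP-D3(BJ)/def2-SVP raises the barrier, counted from the separated molecules, by 5.7 kcal/mol; both barriers are in electronic energy in the gas phase. Likewise, set against B3LYP-D3(BJ)/def2-SVP, M06-2X/6-311+G(d,p)//B3LYP-D3(BJ)/def2-SVP raises the barrier, counted from the separated molecules, by 5.5 kcal/mol; both barriers are in electronic energy in the gas phase.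

The medium is the last thing varied. With a continuum around the molecules, the barrier, counted from the separated molecules, rises by 1.2 kcal/mol on the way from the gas phase into a conductor-like polarizable continuum model of toluene, at B3LYP-D3(BJ)/def2-SVP, in electronic energy. The other model of that solvent comes next: the barrier, counted from the separated molecules, moves by 1.0 kcal/mol on the way from the gas phase into the SMD (solvation model based on density) continuum model of toluene, at B3LYP-D3(BJ)/def2-SVP, in electronic energy: the two values count as about the same. A different solvent brings a further figure, where the barrier, counted from the separated molecules, rises by 2.1 kcal/mol on the way from the gas phase into a conductor-like polarizable continuum model of acetonitrile, at B3LYP-D3(BJ)/def2-SVP, in electronic energy. Closing the series, the barrier, counted from the separated molecules, rises by 1.5 kcal/mol on the way from the gas phase into the SMD (solvation model based on density) continuum model of acetonitrile, at B3LYP-D3(BJ)/def2-SVP, in electronic energy.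

The step leads to a reaction energy of -24.2 kcal/mol at ωB97M-V/def2-TZVP//B3LYP-D3(BJ)/def2-SVP in the gas phase, in electronic energy, between the minima at the two ends of the path. The optimisation level gives a reaction energy of -21.5 kcal/mol at B3LYP-D3(BJ)/def2-SVP in the gas phase, in electronic energy, between the minima at the two ends of the path. The step also has a reaction energy of -31.9 kcal/mol at ωB97M-V/def2-TZVP//B3LYP-D3(BJ)/def2-SVP in the gas phase, in electronic energy, between the separate, relaxed molecules of the two sides. The blind forecast of -21.0 kcal/mol for the reaction energy in electronic energy between the separate, relaxed molecules of the two sides at ωB97M-V/def2-TZVP//B3LYP-D3(BJ)/def2-SVP in the gas phase proved 10.9 kcal/mol too high.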